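One bond has to form and one has to break in `COC(OC)[N+:1](=[CH2:8])[CH-:2][CH:6]=[C:3](C)[CH3:10]>>COC(OC)[N:1]([CH3:8])/[CH:2]=[CH:6]\[C:3](C)=[CH2:10]`: H10-C8 forms and H10-C10 breaks. The step drawn here, read from left to right, is a [1,6] shift of hydrogen from a methyl group, cis to the dipole on the far carbon of the vinyl group, to the methylene end of a vinyl azomethine ylide, giving an N-methyl-1-aminodiene.

The reactant is a neutral molecule with two formal charges: N1 carries the positive charge and C2 the negative one. N1 is double-bonded to the methylene carbon C8 and single-bonded to C2 and to a carbon bearing two methoxy groups and one hydrogen. C2 bears one hydrogen and is joined to C6, which also bears one hydrogen. C6 is double-bonded to C3. C3 carries two methyl groups, and one of them is C10, the carbon that gives up H10. The reacting hydrogen thus has to pass between the two ends of the chain C8, N1, C2, C6, C3, C10.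

The product has no formal charges. C8, now bearing the former H10, is a methyl group on N1, and N1-C8 drops to a single bond. C10 is a methylene end, as C10-C3 rises to a double bond. C6-C2 also rises to a double bond, with N1 and C3 drawn cis across it, and C3-C6 drops to a single bond.

Both barriers start from the reactant at its lowest located minimum; B3LYP-D3(BJ)/def2-SVP, gas phase, is the level of geometries, harmonic frequencies and energies alike; in this class one molecule passes through the saddle point. Zero-point energy is what a molecule's vibrations keep at absolute zero; a barrier takes in its change from starting point to saddle point. On this step a correction of -1.5 kcal/mol links the electronic barrier, 6.3 kcal/mol, to the barrier with zero-point energy, 4.8 kcal/mol. 127 of this class's steps give a median correction of -1.6 kcal/mol; their middle four fifths span -2.1 kcal/mol to -1.2 kcal/mol; the step told here lies inside that range. For a further step of the class: its electronic barrier less 1.6 kcal/mol, margin 0.5 kcal/mol: enough in at least four of five counted steps. 6.3 kcal/mol less 1.6 kcal/mol leaves 4.7 kcal/mol; computed: 4.8 kcal/mol; the gap, 0.1 kcal/mol, lies inside the margin.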